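`CC(C)Oc1cc(-c2ccc[c:1]([Br:3])c2)cnn1.[Cu:4]<-1([N:2]2C(CCC2)=O)<-[n]2ccccc2-c2cccc[n]21`

Both sides of the step share the isopropoxy group on the pyridazine ring, the bond from that ring to the phenyl ring of C1, and the lactam ring of N2 with its carbonyl group. The oxygen of that carbonyl group stays off the metal on both sides, and the bipyridine keeps both of its ring nitrogens on Cu4. The step runs as follows: `CC(C)Oc1cc(-c2ccc[c:1]([Br:3])c2)cnn1.[Cu:4]<-1([N:2]2C(CCC2)=O)<-[n]2ccccc2-c2cccc[n]21>>[Cu:4]<-1([Br:3])([c:1]2cc(-c3cc(OC(C)C)nnc3)ccc2)(<-[n]2c(-c3[n]1cccc3)cccc2)[N:2]1CCCC1=O`

The step is an oxidative addition of an aryl halide to a neutral copper complex. The phenyl ring holds Br3 at C1 and the pyridazine ring at the carbon meta to C1, while the isopropoxy group sits on a pyridazine carbon beside a ring nitrogen. Both energies and geometries rest on OrbMol v2 (a neural network potential). Reading the metal first, what does Cu4 hold before anything moves? At the start Cu4 bears bipyridine and a deprotonated pyrrolidinone. In the drawing an arrow marks a bond for which the ligand gives both electrons. Where is the aryl bromide at that point? At the start the two molecules lie together as a single complex. Does it already touch the metal? The aryl halide is not yet bound to Cu4 at the start, and its approach is part of the climb. Which atoms then trade partners? As the drawing has it, Cu4-C1 and Cu4-Br3 form, and C1-Br3 breaks. Which spin state runs along the path? All three points were computed with paired spins, as a singlet.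

How far must C1 and Br3 part on the way through the step? Before the step C1-Br3 is 1.90 Å, at the transition state 2.26 Å, after the step 2.91 Å. Has the metal taken hold of both atoms by the saddle point? Cu4-C1 is 2.04 Å at the transition state and 1.90 Å after the step, and Cu4-Br3 goes from 2.36 Å at the transition state to 2.31 Å after the step. How does the shape around Cu4 open out as the bromine moves onto it? The angle C1-Cu4-Br3 moves from 61° at the saddle point to 87° after the step, and the angle N2-Cu4-C1 is 93° at the saddle and 84° after the step. What happens to the bond from the metal to the lactam nitrogen? Cu4-N2 passes from 1.96 Å in the transition structure to 1.89 Å after the step.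

The energies come last: what does the climb cost, and where does it end? OrbMol v2 aims to copy ωB97M-V/def2-TZVPD; a small network trained at that level on similar steps corrected its electronic energies. The electronic energies hold no zero-point energy. Barriers are counted from the starting minimum, in gas-phase electronic energy. Reaching the saddle point takes a 28.6 kcal/mol barrier. One arrangement and conformer of the partners was followed, and a lower one is not ruled out. The step ends 22.8 kcal/mol above its start, and the product faces a barrier of 5.8 kcal/mol for the way back. The remaining steps of the cycle were not calculated. One nitrogen of the chelating ligand is held only loosely by copper once this step has ended.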